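The question is how high the barrier of the step below stands, and which numbers can correctly be quoted for that one saddle point.

The diazo compound `CC(=O)[CH:6]=[N+:8]=[N-:5]` carries a carbonyl group and a hydrogen on C6, and C6 is bonded to N8, which is bonded to the terminal N5. The nitrile `CCS(=O)(=O)[C:1]#[N:3]` carries an ethylsulfonyl group on C1, and C1 is triple-bonded to N3. The whole step reads `CC(=O)[CH:6]=[N+:8]=[N-:5].CCS(=O)(=O)[C:1]#[N:3]>>CCS(=O)(=O)[C:1]1=[N:3][N:5]=[N:8][C@H:6]1C(C)=O`. As drawn, from left to right, this step is a 1,3-dipolar cycloaddition of a diazo compound to a nitrile. Two bonds form, C6-C1 and N5-N3. C6-N8 drops to a single bond in the product, and C1-N3 drops from a triple to a double bond. In the transition state the carbonyl group on C6 is s-cis to the C6-N8 bond, and the reacting atoms form a ring of five atoms.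

Three questions are open. How high is the saddle point? From which starting point is that height counted? What do other levels give on the same geometries?

Before any number comes the convention: energies are given in electronic energy at ωB97M-V/def2-TZVP//B3LYP-D3(BJ)/def2-SVP in the gas phase, unless something else is named, and a barrier is counted from the separated molecules. On that footing the saddle point stands at a 12.3 kcal/mol barrier in electronic energy above the separated molecules at ωB97M-V/def2-TZVP//B3LYP-D3(BJ)/def2-SVP in the gas phase.

The separated molecules are one starting point. The two partners can also meet in a complex, and that minimum at the reactant end of the path is a starting point of its own. Seen from it, the same saddle point stands at a 17.2 kcal/mol barrier in electronic energy above the complex of the two partners at ωB97M-V/def2-TZVP//B3LYP-D3(BJ)/def2-SVP in the gas phase. How far apart do the two zeros lie at the level of the geometries? Counted from the complex of the two partners the barrier in electronic energy at B3LYP-D3(BJ)/def2-SVP in the gas phase is 8.9 kcal/mol higher than counted from the separated molecules. The depth of the complex is no sharp number here: in a double-zeta basis close partners borrow each other's basis functions, and that lowers both the complex and the transition state by a few kcal/mol against the separated molecules.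

Now the level of theory. The structures stay as they are, and only the energy is taken anew at each level. What does each one give for this saddle point? With the saddle point and the minima on both sides kept as optimised at B3LYP-D3(BJ)/def2-SVP, the barrier in electronic energy above the separated molecules in the gas phase comes to 4.2 kcal/mol at B3LYP-D3(BJ)/def2-SVP, 13.7 kcal/mol at B3LYP/6-31G(d), 5.1 kcal/mol at B3LYP-D3(BJ)/6-31G(d), 14.8 kcal/mol at ωB97X-D/def2-TZVP and 12.3 kcal/mol at ωB97M-V/def2-TZVP. Each entry can then be set against the level of the geometries. Taking the first comparison, set against B3LYP-D3(BJ)/def2-SVP, B3LYP/6-31G(d)//B3LYP-D3(BJ)/def2-SVP raises the barrier, counted from the separated molecules, by 9.5 kcal/mol, both in electronic energy in the gas phase. Next in line, set against B3LYP-D3(BJ)/def2-SVP, B3LYP-D3(BJ)/6-31G(d)//B3LYP-D3(BJ)/def2-SVP moves the barrier, counted from the separated molecules, by 0.9 kcal/mol, which counts as about the same, both in electronic energy in the gas phase. Then, for the third comparison, set against B3LYP-D3(BJ)/def2-SVP, ωB97X-D/def2-TZVP//B3LYP-D3(BJ)/def2-SVP raises the barrier, counted from the separated molecules, by 10.6 kcal/mol, both in electronic energy in the gas phase.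

Where does the step lead once the ring has closed? The step has a reaction energy in electronic energy between the minima at the two ends of the path at B3LYP-D3(BJ)/def2-SVP in the gas phase that comes to -4.3 kcal/mol. It also has a reaction energy in electronic energy between the minima at the two ends of the path at ωB97M-V/def2-TZVP//B3LYP-D3(BJ)/def2-SVP in the gas phase that comes to -7.7 kcal/mol.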